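`C/[N:8]=[C:2](C)/[CH:5]=[CH:9]\[O:4][SiH:7](C)C`

Note to self, read the drawing before touching any energy. On the left Si7 carries a hydrogen and two methyl groups and sits on O4. N8 carries one methyl group and is doubly bonded to C2, which carries another. C5 and C9 each carry a hydrogen and are joined by a double bond, with O4 on C9. As drawn: `C/[N:8]=[C:2](C)/[CH:5]=[CH:9]\[O:4][SiH:7](C)C>>C[N:8](/[C:2](C)=[CH:5]\[CH:9]=[O:4])[SiH:7](C)C`.

The step drawn here, read from left to right, is a 1,5-shift of a silyl group from oxygen to nitrogen.

N8-Si7 forms and O4-Si7 breaks. C2-C5 rises to a double bond, C9-O4 rises to a double bond, N8-C2 drops to a single bond and C5-C9 drops to a single bond.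

What would one expect from this? The forecaster reasoned that silicon would accept a fifth ligand willingly while bridging O4 and N8. It expected the shift to be concerted and suprafacial. It assumed that the reactant would need no large conformational change beforehand. It still expected a price, because a strong silicon-oxygen bond should have to loosen.

Now the energy of the step. The forecaster argued that the silicon-oxygen bond lost would be stronger than the silicon-nitrogen bond made. That should push the step uphill. Against this, the nitrogen lone pair in the product should donate through C2 and C5 into the carbonyl. The forecaster judged that the loss in bond strength would outweigh this gain and leave the step uphill.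

Time for numbers. What follows is electronic energy at ωB97M-V/def2-TZVP on geometries from B3LYP-D3(BJ)/def2-SVP in the gas phase wherever nothing else is named, with each barrier counted from the reactant at its lowest located minimum.

The calculation has a barrier in electronic energy above the reactant at its lowest located minimum at ωB97M-V/def2-TZVP//B3LYP-D3(BJ)/def2-SVP in the gas phase that comes to 9.0 kcal/mol.

The blind forecast of 27.0 kcal/mol for the barrier in electronic energy above the reactant at its lowest located minimum at ωB97M-V/def2-TZVP//B3LYP-D3(BJ)/def2-SVP in the gas phase was 18.0 kcal/mol too high.

Next come the corrections, zero-point energy first. The step now shows a barrier in electronic energy with zero-point energy above the reactant at its lowest located minimum at ωB97M-V/def2-TZVP//B3LYP-D3(BJ)/def2-SVP in the gas phase that comes to 9.8 kcal/mol.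

The next correction leaves a barrier in enthalpy above the reactant at its lowest located minimum at ωB97M-V/def2-TZVP//B3LYP-D3(BJ)/def2-SVP in the gas phase that comes to 8.8 kcal/mol.

The free energy of activation is the difference in Gibbs free energy between the saddle point and the reactant, the quantity that enters the rate of a step. This step comes out with a barrier in free energy (harmonic, 1 atm) above the reactant at its lowest located minimum at ωB97M-V/def2-TZVP//B3LYP-D3(BJ)/def2-SVP in the gas phase that comes to 11.9 kcal/mol.

Now the low modes. Their treatment gives a barrier in free energy (low modes after Grimme, 1 atm) above the reactant at its lowest located minimum at ωB97M-V/def2-TZVP//B3LYP-D3(BJ)/def2-SVP in the gas phase that comes to 11.3 kcal/mol.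

Last comes the standard state, in two versions. One is a barrier in free energy (harmonic, 1 M) above the reactant at its lowest located minimum at ωB97M-V/def2-TZVP//B3LYP-D3(BJ)/def2-SVP in the gas phase that comes to 11.9 kcal/mol. The other is a barrier in free energy (low modes after Grimme, 1 M) above the reactant at its lowest located minimum at ωB97M-V/def2-TZVP//B3LYP-D3(BJ)/def2-SVP in the gas phase that comes to 11.3 kcal/mol.

Where does the step lead? The path ends at a reaction energy of 3.5 kcal/mol in electronic energy between the minima at the two ends of the path at ωB97M-V/def2-TZVP//B3LYP-D3(BJ)/def2-SVP in the gas phase. A second way of counting gives a reaction energy of 3.5 kcal/mol in electronic energy between the separate, relaxed molecules of the two sides at ωB97M-V/def2-TZVP//B3LYP-D3(BJ)/def2-SVP in the gas phase. Its companion figure is a reaction energy of 2.0 kcal/mol in electronic energy between the minima at the two ends of the path at B3LYP-D3(BJ)/def2-SVP in the gas phase.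

The blind forecast of 6.0 kcal/mol for the reaction energy in electronic energy between the separate, relaxed molecules of the two sides at ωB97M-V/def2-TZVP//B3LYP-D3(BJ)/def2-SVP in the gas phase was 2.5 kcal/mol too high.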